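`COc1cccc([C:10](=[O:5])[CH:2]=[C:8]=[O:6])c1.[CH2:7]=[O:1]>>COc1cccc([C:10]2=[CH:2][C:8](=[O:6])[O:1][CH2:7][O:5]2)c1`

`COc1cccc([C:10](=[O:5])[CH:2]=[C:8]=[O:6])c1.FC(F)(F)[CH:7]=[O:1]>>COc1cccc([C:10]2=[CH:2][C:8](=[O:6])[O:1][C@H:7](C(F)(F)F)[O:5]2)c1`

The two reactions shown share their class: either one, taken from left to right as drawn, is a [4+2] cycloaddition of an alpha-oxoketene with a carbonyl compound to a 1,3-dioxin-4-one.

The hydrogen member and the trifluoromethyl member share one partner on the left-hand side, the alpha-oxoketene: an aryl ketone with O5 on its carbonyl carbon C10, and C10 joined to C2, which is double-bonded to the ketene carbon C8 bearing O6. The second partner on the left-hand side is a carbonyl compound with C7 double-bonded to O1: formaldehyde in the hydrogen member, trifluoroacetaldehyde in the trifluoromethyl member. The right-hand side of each reaction is one molecule with a six-membered ring. Its ring atoms, in sequence, are O5, C10, C2, C8, O1 and C7; the aryl ring stands on C10, and O6 stands on C8 outside the ring. In both reactions the right-hand side has two bonds that the left-hand side has not: O5-C7 and C8-O1. No pair of atoms bonded on the left-hand side is unbonded on the right-hand side. O5-C10 drops to a single bond, C2-C8 drops to a single bond, C7-O1 drops to a single bond, and C10-C2 rises to a double bond. The one group changed is a substituent on C7: a hydrogen in the hydrogen member, a trifluoromethyl group in the trifluoromethyl member. On the left-hand side it sits directly on C7, an atom whose bonds change. On the right-hand side it sits on that same atom, the ring carbon between O1 and O5.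

The four numbers rest on the structures optimised at B3LYP-D3(BJ)/def2-SVP; only the level changes; the reaction energies stay electronic and in the gas phase; both reaction energies are defined alike: the difference between the separate, relaxed molecules of the two sides, with the left-hand side subtracted; which member has the lower, that is the more negative, reaction energy is said only for differences above 1.0 kcal/mol.

For the reaction energy at B3LYP/def2-SVP the calculation returns -32.3 kcal/mol for the hydrogen member and -31.1 kcal/mol for the trifluoromethyl member: the hydrogen member is lower in reaction energy by 1.2 kcal/mol.

The reaction energies at B3LYP-D3(BJ)/def2-SVP are -36.4 kcal/mol (the hydrogen member) and -36.4 kcal/mol (the trifluoromethyl member): to the tenth the two values agree, too close to call.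

The difference, the trifluoromethyl member's reaction energy less the hydrogen member's, is what a formal exchange would cost or give: the trifluoromethyl member's reaction forwards together with the hydrogen member's backwards.

Between B3LYP/def2-SVP and B3LYP-D3(BJ)/def2-SVP the shifts in reaction energy are -4.1 kcal/mol for the hydrogen member, -5.3 kcal/mol for the trifluoromethyl member; that takes the difference from +1.2 kcal/mol to 0.0 kcal/mol: a change of 1.2 kcal/mol.

For this class the count runs over 824 pairs, which draw on 468 reactions: a reaction energy shifts by 5.6 kcal/mol in the median, a difference by 0.5 kcal/mol (sizes only); eight in ten differences change by 1.1 kcal/mol at most; 568 pairs can be ranked at B3LYP/def2-SVP, and at B3LYP-D3(BJ)/def2-SVP the ranking is unchanged in 499, reversed in 1 and lost, as too close, in 68; this pair was itself counted.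

In the case of one more pair from this class, the difference at B3LYP/def2-SVP is kept as the estimate at B3LYP-D3(BJ)/def2-SVP, with 1.1 kcal/mol either way covering eight cases out of ten; the ranking is kept in 499 of 568 ranked pairs; the 0.5 kcal/mol of a difference compares with 5.6 kcal/mol for a reaction energy on its own: at least double; whether either level is right in itself, these counts do not say.

Carried over unchanged, this pair's difference would be off by 1.2 kcal/mol, outside the 1.1 kcal/mol allowed; and a ranking is possible at B3LYP/def2-SVP (the hydrogen member lower) but not at B3LYP-D3(BJ)/def2-SVP.

How often such an estimate holds was counted on some computed cases of the class; for further cases it may hold less often.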